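Put yourself in the forecaster's seat for a moment. What could it see? The drawn reactant `C[C:5](=O)[NH:3][C:1](C)(N)[NH2:7]`, the two products `[H]/[N:3]=[C:1](/C)N` and `C[C:5](=O)[NH2:7]`, and the list of bonds that change. What could it not see? Any length, any bond order, any energy from the calculation.

Read the structures with me. C1 carries a methyl group and three nitrogen atoms: N3, N7 and a further amino group. N3 is also bonded to the acetyl carbon C5. In the products the acetyl group sits on N7. So C5-N7 forms, C5-N3 breaks and N7-C1 breaks, while C1-N3 rises to a double bond. The four reacting atoms C5, N3, C1 and N7 make up a ring of four atoms at the transition state.

How did the forecaster reason from there? It reasoned that the acetyl carbon would be handed across from N3 to N7 in a four-centre arrangement. The forecaster thought that the closed geometry and the tetrahedral-like state at C5 should cost energy. The forecaster argued that N7 should attack the carbonyl carbon readily, and it reasoned that the free amino group on C1 would push electron density toward N3 and C1 as N7 leaves. The forecaster judged that these helps should lower the cost, and that a downhill step should lower it as well. For the geometry, it expected the new bond from C5 to N7 to be stretched beyond a normal single bond yet within bonding range. The forecaster assumed that cleavage of the bond from N7 to C1 would trail the attack, so it expected that bond to be stretched to a smaller degree. With making and breaking both partly done, the forecaster concluded that the transition state would be central.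

Now the calculation, one item at a time. Where does the new bond stand at the saddle point? The optimised structure has a C5-N7 distance of 1.69 Å at the transition state, on its way to a C5-N7 distance of 1.37 Å at the product end of the path. For this distance, the blind forecast of 1.80 Å for C5-N7 at the transition state came out 0.11 Å too long, which counts as a hit.

And the bond that lets N7 go? It starts from an N7-C1 distance of 1.46 Å at the reactant end of the path and reaches an N7-C1 distance of 1.95 Å at the transition state. The forecast of 1.70 Å for N7-C1 came out 0.25 Å too short. The third bond of the set, to the old partner of the acetyl group, goes from a C5-N3 distance of 1.36 Å at the reactant end of the path to a C5-N3 distance of 1.61 Å at the transition state. You can also ask what moves in the imaginary mode. The saddle point has a single imaginary frequency of 480i cm-1, and of the stretching of the three forming and breaking bonds in the imaginary mode, N7-C1 makes up 68%.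

How far have the bonds come? You need a convention here: the bond orders are of Wiberg's kind, in the IAO basis and the charges are IAO charges, at B3LYP-D3(BJ)/def2-SVP. In these terms C5-N7 stands at 55% of its change in bond order at the transition state, and N7-C1 stands at 57% of its change in bond order. For the remaining bond, C5-N3 stands at 42% of its change in bond order. The calculation adds that on average the three forming and breaking bonds stand at 51% of their change in bond order. On where the saddle point lies along the way, the blind forecast that the transition state would be central holds: the transition state is central.

That leaves the energies, and again you need a convention: unless something else is named, an energy here is an electronic energy at ωB97M-V/def2-TZVP on geometries from B3LYP-D3(BJ)/def2-SVP in the gas phase, and a barrier is counted from the minimum at the reactant end of the path. What does the step cost or return from end to end? The calculation finds a reaction energy of 5.2 kcal/mol in electronic energy between the minima at the two ends of the path at ωB97M-V/def2-TZVP//B3LYP-D3(BJ)/def2-SVP in the gas phase. At this level the step is uphill between those minima, so the forecaster's guess of a downhill step does not hold. How high is the climb? On the geometry's own method you get a barrier in electronic energy above the minimum at the reactant end of the path at B3LYP-D3(BJ)/def2-SVP in the gas phase that comes to 56.0 kcal/mol. A second functional yields a barrier in electronic energy above the minimum at the reactant end of the path at M06-2X/def2-TZVP//B3LYP-D3(BJ)/def2-SVP in the gas phase that comes to 58.7 kcal/mol. The third gives a barrier in electronic energy above the minimum at the reactant end of the path at ωB97M-V/def2-TZVP//B3LYP-D3(BJ)/def2-SVP in the gas phase that comes to 57.9 kcal/mol. As to this height, the blind forecast of 33.0 kcal/mol for the barrier in electronic energy above the minimum at the reactant end of the path at ωB97M-V/def2-TZVP//B3LYP-D3(BJ)/def2-SVP in the gas phase came out 24.9 kcal/mol too low.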